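`Clc1ccc([N:4]=[N+:8]=[N-:7])cc1.O=C[CH:3]=[CH2:1]`

Start with the ring of atoms in which the bonds change: at the saddle point of this step, the five reacting atoms are N4, N8, N7, C1 and C3. Read the step from left to right: `Clc1ccc([N:4]=[N+:8]=[N-:7])cc1.O=C[CH:3]=[CH2:1]>>O=C[C@@H:3]1[N:4](c2ccc(Cl)cc2)[N:8]=[N:7][CH2:1]1`

As drawn, from left to right, this step is a 1,3-dipolar cycloaddition of an azide to an alkene.

What can you see in the structures? N4 carries the benzene ring with the chlorine on it. N8, in the middle of the nitrogen chain, has the positive formal charge, and N7, at its end, has the negative one. C3 carries the carbonyl group, and C1 is the methylene end of the double bond. Which bonds must form? Two of them: N4-C3 and N7-C1. Count the atoms of the product and you find a five-membered ring. In that ring, C3-C1 drops to a single bond, and N4-N8 drops to a single bond too.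

The saddle point is s-trans: the carbonyl group on C3, which takes no part in the bond changes, has its oxygen on the side of its bond to C3 away from the double bond C3-C1. That saddle point and the minima on both sides were optimised at B3LYP-D3(BJ)/def2-SVP, in gas phase. Every other level here is a single point on those geometries.

So what is open? How high is the barrier at each level, and how far does each level stand from the geometry's own? Here the level is B3LYP-D3(BJ)/def2-SVP in the gas phase, energies are told in electronic energy and a barrier is measured from the separated molecules, save where something else is named.

Let's go through the levels by their names. First take the level whose name carries the same basis set as the geometry's own level. Set against B3LYP-D3(BJ)/def2-SVP, B3LYP/def2-SVP//B3LYP-D3(BJ)/def2-SVP raises the barrier, counted from the separated molecules, by 7.1 kcal/mol; both barriers are in electronic energy in the gas phase. Next comes a level with another functional and another basis set. Set against B3LYP-D3(BJ)/def2-SVP, M06-2X/6-311+G(d,p)//B3LYP-D3(BJ)/def2-SVP raises the barrier, counted from the separated molecules, by 5.7 kcal/mol; both barriers are in electronic energy in the gas phase. The last level in the row again has a functional and a basis set of its own. Set against B3LYP-D3(BJ)/def2-SVP, ωB97M-V/def2-TZVP//B3LYP-D3(BJ)/def2-SVP raises the barrier, counted from the separated molecules, by 6.8 kcal/mol; both barriers are in electronic energy in the gas phase.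

Those are the shifts, so where do the barriers themselves stand? Take the levels in the same order, with the geometry's own level at the head: the barrier in electronic energy above the separated molecules in the gas phase, always with the saddle point and the minima on both sides as optimised at B3LYP-D3(BJ)/def2-SVP, comes to 11.4 kcal/mol at B3LYP-D3(BJ)/def2-SVP, 18.5 kcal/mol at B3LYP/def2-SVP, 17.1 kcal/mol at M06-2X/6-311+G(d,p) and 18.2 kcal/mol at ωB97M-V/def2-TZVP.

Now turn to the energy of the whole step, from the two reactants to the ring. You begin again with the level of the geometry, which gives a -24.2 kcal/mol reaction energy at B3LYP-D3(BJ)/def2-SVP in the gas phase, in electronic energy, between the separate, relaxed molecules of the two sides. The level with the same basis set gives a -17.4 kcal/mol reaction energy at B3LYP/def2-SVP//B3LYP-D3(BJ)/def2-SVP in the gas phase, in electronic energy, between the separate, relaxed molecules of the two sides. The next level in the row brings a -27.9 kcal/mol reaction energy at M06-2X/6-311+G(d,p)//B3LYP-D3(BJ)/def2-SVP in the gas phase, in electronic energy, between the separate, relaxed molecules of the two sides. The last one brings a -27.4 kcal/mol reaction energy at ωB97M-V/def2-TZVP//B3LYP-D3(BJ)/def2-SVP in the gas phase, in electronic energy, between the separate, relaxed molecules of the two sides.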